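I start with what the forecaster could see. It had the structures, the list of bonds that change, the level and the medium. It had no number from the calculation. I put myself in the same seat and read the drawing.

The reactant is `C[CH:5]([N:4]=O)[CH:7](N)[OH:1]`. C5 carries a methyl group and the nitroso nitrogen N4. Its neighbour C7 carries an amino group and the hydroxyl oxygen O1. The products are `C/[CH:5]=[CH:7]\N` and `O=[N:4][OH:1]`. I go through the bonds. O1-N4 forms. C5-N4 breaks. C7-O1 breaks. C7-C5 rises to a double bond. The four reacting atoms O1, N4, C5 and C7 close a ring of four atoms at the transition state. That much is plain reading.

Now the forecast. The forecaster reasoned that a four-center fragmentation would be costly in a plain hydrocarbon frame. It thought that the oxygen lone pairs and an electrophilic nitroso nitrogen would give the ring closure a polar character that should ease the climb. The forecaster argued that the amino group should steady positive character growing on C7 as the carbon-oxygen bond stretches. It expected the barrier to stay well short of a forbidden process yet to remain a real cost, since it reasoned that two sigma bonds are given up against one weak new bond. For the geometry, the forecaster expected both breaking bonds to be stretched by like amounts, with the carbon-oxygen distance guessed slightly the shorter of the two. It pictured a transition state that would lie in the middle of the path.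

I turn to the calculation, geometry to begin with. The reactant end has C5-N4 at 1.49 Å at the reactant end of the path and C7-O1 at 1.41 Å. At the saddle point the calculation gives 1.95 Å for O1-N4 and 2.00 Å for C5-N4 and 2.09 Å for C7-O1 at the transition state. The guess that C7-O1 would be the shorter of the two breaking bonds does not hold. As for the course of the path, the path has a single stage.

How far has each bond gone? I need definitions here: charges are IAO charges and bond orders are Wiberg bond orders in the IAO basis, at B3LYP-D3(BJ)/def2-SVP. The calculation finds that C5-N4 has covered 50% of the way to its product bond order at the transition state, and that C7-O1 has covered 73% of the way to its product bond order. Over the ring, the three forming and breaking bonds have made 55% of their change in bond order on average. The oxygen carries -0.56 e on O1 at the reactant end of the path and then -0.68 e on O1 at the transition state.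

Next the energy. One convention before it: the level is M06-2X/def2-TZVP//B3LYP-D3(BJ)/def2-SVP in the gas phase and the energies are given in electronic energy, unless something else is named; a barrier is counted from the minimum at the reactant end of the path. The calculation gives a barrier of 60.3 kcal/mol in electronic energy above the minimum at the reactant end of the path at M06-2X/def2-TZVP//B3LYP-D3(BJ)/def2-SVP in the gas phase. Across the step it gives a reaction energy of 23.3 kcal/mol in electronic energy between the minima at the two ends of the path at M06-2X/def2-TZVP//B3LYP-D3(BJ)/def2-SVP in the gas phase.

Now I settle the accounts, one item at a time. On the carbon-nitrogen distance: the blind forecast of 2.05 Å for C5-N4 at the transition state came out 0.05 Å too long, which counts as a hit. On the carbon-oxygen distance: the forecast of 1.95 Å for C7-O1 came out 0.14 Å too short, which counts as a hit. On the place of the saddle point along the path: the blind forecast that the transition state would be central holds: this is a central transition state. On the height of the climb: the blind forecast of 39.0 kcal/mol for the barrier in electronic energy above the minimum at the reactant end of the path at M06-2X/def2-TZVP//B3LYP-D3(BJ)/def2-SVP in the gas phase came out 21.3 kcal/mol too low.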